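In `O=[C:2]([CH:3]=[N+:1]=[N-:9])[CH2:4]COC(F)(F)F>>[N:9]#[N:1].O=[C:2]=[CH:3][CH2:4]COC(F)(F)F`, C4-C3 forms. C4-C2 breaks. C3-N1 breaks. As drawn, from left to right, this step is a Wolff rearrangement. The reactant `[N-:9]=[N+:1]=[CH:3][C:2](=O)[CH2:4]COC(F)(F)F` is a diazo ketone. C2 is its carbonyl carbon, bonded to the carbonyl oxygen, to C3 and to C4. C3 carries one hydrogen and the diazo unit, in which N1 bears the formal positive charge and N9 the formal negative charge. C4 is a methylene carbon; its chain runs through a second methylene carbon to an ether oxygen, and that oxygen bears the trifluoromethyl group. N1 and N9 leave as dinitrogen, `[N:9]#[N:1]`, in which N1-N9 is a triple bond. C4 passes from C2 to C3. C2-C3 rises to a double bond. In `O=[C:2]=[CH:3][CH2:4]COC(F)(F)F`, a ketene, the carbonyl carbon C2 stands between two double bonds, one to oxygen and one to C3. A solvent model enters by single points alone, on the geometries optimised in the gas phase; each barrier stands above the reactant at its lowest located minimum; the barriers told here are electronic energies, all at B3LYP-D3(BJ)/def2-SVP. For this step a barrier of 44.4 kcal/mol in a conductor-like polarizable continuum model of acetonitrile stands beside one of 45.2 kcal/mol in the SMD (solvation model based on density) continuum model of acetonitrile; the shift with the change of model is +0.8 kcal/mol. In the class as counted, 110 steps, the median shift of the barrier is +0.6 kcal/mol; eight of ten lie between +0.3 kcal/mol and +0.8 kcal/mol; this step belongs to those counted and lies at the upper edge of that span. For a further step that belongs to this class, the estimate of the barrier in the SMD model of acetonitrile is the value in the conductor-like model of acetonitrile plus 0.6 kcal/mol, plus or minus 0.3 kcal/mol, the span's greatest distance from the median; the margin is as wide as the shift scatters in the class and says nothing of a model's accuracy. Taking this step as the case, 44.4 kcal/mol plus 0.6 kcal/mol is 45.0 kcal/mol, while the SMD model of acetonitrile gives 45.2 kcal/mol; the two lie 0.2 kcal/mol apart, inside the margin; without the 0.6 kcal/mol of the rule the gap is 0.8 kcal/mol. On the same geometries the more reliable ωB97M-V/def2-TZVP puts this step's gas-phase barrier 10.2 kcal/mol lower than B3LYP-D3(BJ)/def2-SVP does.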